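The groups on the reacting atoms can be read straight off the scheme: `Fc1ccccc1[C:4]#[N+:8][S-:1].COC[C:3]#[CH:2]>>COC[c:3]1[c:4](-c2ccccc2F)[n:8][s:1][cH:2]1`. As drawn, from left to right, this step is a 1,3-dipolar cycloaddition of a nitrile sulfide to an alkyne.

I start on the left with the nitrile sulfide. Its reacting chain runs C4, N8, S1. C4 carries a phenyl ring, and that ring has a fluorine on the carbon right next to the one joined to C4. N8 stands in the middle of the chain, bears the formal plus charge and has no group of its own. S1 stands at the end of the chain, bears the formal minus charge and likewise has no group of its own. C4 and N8 are joined by a triple bond as drawn.

Then the alkyne. C3 and C2 are joined by a triple bond. C2 is the terminal carbon and carries a single hydrogen. C3 carries a methoxymethyl group: a methylene sits directly on C3, the ether oxygen sits on that methylene, and a methyl closes the group. The oxygen therefore stands one carbon away from C3 and is attached to neither alkyne carbon.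

Now the bonds. C4-C3 forms, joining the carbon with the aryl group to the carbon with the methoxymethyl group. S1-C2 forms, joining the sulfur to the carbon with the hydrogen. These are the two new bonds, and no bond breaks outright. C4-N8 and C3-C2, both drawn triple on the left, end up as bonds of a ring on the right.

The product is an isothiazole, a five-membered ring of one sulfur, one nitrogen and three carbons. Going round it, the atoms run S1, N8, C4, C3, C2 and back to S1. The aryl group on C4 and the methoxymethyl group on C3 end up on neighbouring ring atoms, and C2 keeps its hydrogen. The formal charges are gone from the drawing, and the product is neutral as drawn. Every atom of both reactants appears in the product, so nothing leaves in this step.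

Energies are electronic, at B3LYP-D3(BJ)/def2-SVP in the gas phase, counted from the complex of the two partners; how far a bond has come means the share made of its change in Wiberg bond order between the path's two ends. The step has a barrier of 15.3 kcal/mol and a reaction energy of -71.3 kcal/mol. The saddle point has C4-C3 at 2.39 Å (bond order 0.22) and S1-C2 at 2.63 Å (bond order 0.26). There the two forming bonds have come 20% of their way on the mean; in its class, 205 steps computed alike, the median is 18% and eight of ten lie between 16% and 20%: this step lies at the upper edge of that span, within a point of its end. Up to a reaction energy of -75.4 kcal/mol, their median, these steps make up the more downhill half, with saddle points at a median of 17%; the other half at 19%: in this class the bonds have come less far at the saddle points of the more downhill steps; this step is of the less downhill half. Beside two other classes computed alike, from the most downhill on, each with its median reaction energy and the median of how far the bonds have come at its saddle points: this step's class, 205 steps: -75.4 kcal/mol, 18%; a [2+2] cycloaddition of two ketenes to a 4-alkylidene beta-lactone (the diketene type), 251 steps: -30.8 kcal/mol, 33%; a cheletropic loss of sulfur dioxide from a 3-sulfolene to a diene, 408 steps: +1.1 kcal/mol, 54%. Eight of ten or more of the steps of this step's class keep within 2 points of its median; allow for as much on a next step of the class; less far the more downhill that next step is. With the geometries unchanged, a better level, ωB97M-V/def2-TZVP, gives this step a reaction energy of -80.1 kcal/mol. At ωB97M-V/def2-TZVP the median reaction energy for this step's class would be about -83 kcal/mol in place of -75.4 kcal/mol. At ωB97M-V/def2-TZVP the median reaction energy for the cheletropic loss of sulfur dioxide from a 3-sulfolene to a diene would be about +14 kcal/mol in place of +1.1 kcal/mol.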